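`C#C[CH2:9][NH:1]O>>C#C/[C-:9]=[NH+:1]\O.[H][H]` is the first reaction, and `C[C@@H](O)CO[CH:7]=[O:3]>>C[C@@H](O)C[O+]=[C-:7][OH:3]` is the second reaction. Do their two barriers keep their order and their distance from each other on the way from electronic energy to free energy?

Before any energy is asked for, what are the molecules? The reactant of the first reaction is an open chain of five heavy atoms. At one end stands a terminal alkyne, a carbon-carbon triple bond with a hydrogen on its outer carbon. The inner alkyne carbon is joined to C9, a methylene carbon that carries H9a and H9b. C9 is joined to N1, and N1 bears one hydrogen and a hydroxyl group. No atom of this chain carries a formal charge.

Which bonds have to change here? C9-H9a breaks, C9-H9b breaks, and H9a-H9b forms. The two hydrogens depart joined to each other, a molecule of dihydrogen. C9-N1 rises to a double bond. What remains of the chain? The alkyne is untouched. C9 has no hydrogen left and is drawn with a formal negative charge. N1 keeps its hydrogen and its hydroxyl group and is drawn with a formal positive charge. And the shape of the saddle point? Three of the four named atoms form a ring there, and a bond that changes lies outside it.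

The reactant of the second reaction is a formate ester, an open chain of seven heavy atoms. C7 is the formyl carbon: it carries H7, is doubly bonded to O3 and is singly bonded to the ester oxygen. That oxygen is joined to a methylene group, and the methylene group to a stereocentre that bears a hydroxyl group and a methyl group. Here too no atom carries a formal charge at the start.

What moves? H7 goes from C7 to O3. C7-H7 breaks, O3-H7 forms, and C7-O3 drops to a single bond. What is there at the end that was absent at the start? O3 is now the oxygen of a hydroxyl group. C7 has no hydrogen and is drawn with a formal negative charge. The ester oxygen, which has no label, is drawn with a formal positive charge and a double bond to C7. The side chain with its alcohol, its methyl group and its stereocentre stays as it was. At the saddle point the reacting atoms form a ring of three atoms.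

Where are the two drawings alike? In each, a carbon gives up every hydrogen it had and ends with a formal negative charge, doubly bonded to a neighbour with a formal positive charge. In each, a ring of three atoms appears at the saddle point. Where do they part? The charged neighbour is a nitrogen in one and an oxygen in the other. One carbon gives up two hydrogens, the other one. In one case the hydrogens leave the molecule, in the other the hydrogen stays on a neighbouring atom. One chain carries an alkyne, the other an alcohol and a stereocentre. Sorted by what goes in and what comes out, the first reaction turns one molecule into two, the second reaction one into one; in both a hydrogen is among the atoms whose bonds form or break.

What has to be fixed before a barrier can be named? The method, the medium and the zero of the count.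

Each barrier is counted from the minimum at the reactant end of the path; all stand at ωB97M-V/def2-TZVP on geometries from B3LYP-D3(BJ)/def2-SVP in the gas phase.

And where do the terms beyond the electronic energy come from?

Zero-point and thermal terms come from the frequencies at B3LYP-D3(BJ)/def2-SVP, at 298.15 K.

From electronic energy to free energy, the first reaction's barrier in kcal/mol reads 81.8, 75.1 (zero-point energy added), 75.3 (enthalpy), 74.9 (free energy, harmonic, 1 atm), 74.9 (free energy, low modes after Grimme, 1 M).

The second reaction's barrier in kcal/mol: electronic energy 79.2; with zero-point energy 74.9; enthalpy 75.1; free energy (harmonic, 1 atm) 74.8; free energy (low modes after Grimme, 1 M) 74.9.

Which step deserves a look to begin with? The one that adds zero-point energy. In the calculation, zero-point energy shifts the first reaction's barrier by -6.7 kcal/mol and the second reaction's by -4.3 kcal/mol; 2.4 kcal/mol lies between the two steps, and the lower one is the first reaction's.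

What happens between enthalpy and free energy? By the computed frequencies, going from enthalpy to free energy (harmonic, 1 atm) moves the first reaction's barrier by -0.4 kcal/mol and the second's by -0.3 kcal/mol: about the same step in both.

What does the change of standard state do?

Moving the standard state from 1 atm to 1 M leaves both free-energy barriers as they are: in each reaction one species goes in and one saddle point comes out.

Against what is a zero-point step to be held? Against the computed reactions of its own kind. The first reaction's zero-point step, -6.7 kcal/mol, lies below the first tenth of the 1,588 computed reactions in which one molecule ends as more: median -4.2 kcal/mol, first and last tenth -6.1 kcal/mol and -2.3 kcal/mol. -4.3 kcal/mol is the second reaction's zero-point step; the 5,363 computed reactions in which one molecule stays one have a median of -2.2 kcal/mol, with the first tenth at -3.9 kcal/mol and the last at -0.9 kcal/mol: it lies below the first.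

Now the opening question can be taken up. At the two ends of the ladder, in electronic energy the first reaction's barrier is the higher by 2.6 kcal/mol; in free energy (low modes after Grimme, 1 M) the two are equal: the gap has closed.

Is the order of the two zero-point steps seen in other pairs as well? As in 73 of 100 pairs of this kind, the reaction whose molecule ends as more has the lower zero-point step.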